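Which groups sit at the reacting atoms of `C[BH-:4](C)[N+:9](Cc1ccccc1)=[CH2:8]>>C[B:4](C)[N:9](Cc1ccccc1)[CH3:8]`? On the left, B4 has four bonds: two to methyl groups, one to H4 and one to N9, and it bears a negative formal charge. N9 bears a positive formal charge and carries a benzyl group, B4 and, by a double bond, C8, a methylene end.

The step drawn here, read from left to right, is a hydride shift from boron to carbon in the Lewis adduct of a borane and an imine. The step starts from the Lewis adduct of the borane and the imine, and the B-N bond stays; the saddle point and the path are computed here for that adduct alone, in the gas phase.

What stands on the product side? The molecule on the right, `C[B:4](C)[N:9]([CH3:8])Cc1ccccc1`, is an aminoborane with no formal charges. B4 has three neighbours there: the two methyl groups and N9. N9 also has three neighbours: B4, the benzyl group and C8.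

Which bonds are new, and which are gone? H4-C8 is the new bond on the product side, and B4-H4 is lost. H4 passes from B4 to C8. C8-N9 drops to a single bond.

What does C8 carry on each side? On the left it has two hydrogens, neither of them labelled. On the right it has three hydrogens, H4 among them, and it has become a methyl group on N9.

Each reaction energy is taken between the reactant and the product, each at its lowest located minimum; the two levels differ in how the energy is computed, not in the structures: the geometries are those of B3LYP-D3(BJ)/def2-SVP; electronic energies in the gas phase are used throughout.

At B3LYP-D3(BJ)/def2-SVP this step's reaction energy is -36.1 kcal/mol; at B3LYP-D3(BJ)/def2-TZVP it is -34.6 kcal/mol: a shift of +1.5 kcal/mol.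

Within the class, over 108 counted steps, the same change of level shifts the reaction energy by +1.3 kcal/mol in the median, by +0.9 kcal/mol to +1.6 kcal/mol in eight of ten; among those counted, this step lies inside that span.

Given a further step of the class, the estimate of the reaction energy at B3LYP-D3(BJ)/def2-TZVP is the value at B3LYP-D3(BJ)/def2-SVP plus 1.3 kcal/mol, give or take 0.4 kcal/mol, as far as that span reaches from the median; the margin is on the shift between the two levels alone, not on how accurate either level is.

This step by the rule: -36.1 kcal/mol plus 1.3 kcal/mol comes to -34.8 kcal/mol; the value computed at B3LYP-D3(BJ)/def2-TZVP is -34.6 kcal/mol; the two values lie 0.2 kcal/mol apart, inside the margin; taken over unchanged, the value at B3LYP-D3(BJ)/def2-SVP would lie 1.5 kcal/mol from the one at B3LYP-D3(BJ)/def2-TZVP.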